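Bonds to keep straight in `CC(C)[C:5]1=[CH:8][CH2:9][C:6](=[O:1])[C@H:2]1C>>CC(C)/[C:5]([CH:8]=[CH2:9])=[CH:2]/C.[C-:6]#[O+:1]`: C9-C6 breaks and C2-C6 breaks, the two ring bonds at the carbonyl carbon C6. No bond is made between atoms that start apart. C9-C8 rises to a double bond, C5-C2 rises to a double bond, C6-O1 rises to a triple bond, and C8-C5 drops to a single bond. C6 leaves with O1 as carbon monoxide.

The left side is a five-membered ring of C5, C8, C9, C6 and C2, with the double bond between C5 and C8, an isopropyl group on C5 and a methyl group on C2. C9 is the ring's methylene carbon. On the right, C9, C8, C5 and C2 form an open chain with alternating double bonds, and the isopropyl and methyl groups stay on C5 and C2.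

The step drawn here, read from left to right, is a cheletropic loss of carbon monoxide from a cyclic ketone to a diene.

The saddle point and the minima on both sides were optimised at B3LYP-D3(BJ)/def2-SVP, in gas phase. The other two levels, ωB97M-V/def2-TZVP and ωB97X-D/def2-SVP, are single points on those geometries.

Open questions for this one saddle point: how high is it? How far apart are the barriers from level to level? What does each level give for the energy between the two sides of the arrow?

Convention for these notes: barriers are counted from the reactant at its lowest located minimum; unless something else is named they are given in electronic energy, in the gas phase, at B3LYP-D3(BJ)/def2-SVP. Reaching the saddle point takes a barrier in electronic energy above the reactant at its lowest located minimum at B3LYP-D3(BJ)/def2-SVP in the gas phase that comes to 57.3 kcal/mol. The first single point gives a barrier in electronic energy above the reactant at its lowest located minimum at ωB97M-V/def2-TZVP//B3LYP-D3(BJ)/def2-SVP in the gas phase that comes to 60.7 kcal/mol. The second single point gives a barrier in electronic energy above the reactant at its lowest located minimum at ωB97X-D/def2-SVP//B3LYP-D3(BJ)/def2-SVP in the gas phase that comes to 66.5 kcal/mol.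

Now the two sides of the arrow, in the same order. Starting from the ketone, the calculation has a 31.8 kcal/mol reaction energy in electronic energy between the separate, relaxed molecules of the two sides at B3LYP-D3(BJ)/def2-SVP in the gas phase. Next comes a 27.8 kcal/mol reaction energy in electronic energy between the separate, relaxed molecules of the two sides at ωB97M-V/def2-TZVP//B3LYP-D3(BJ)/def2-SVP in the gas phase. The last entry is a 36.8 kcal/mol reaction energy in electronic energy between the separate, relaxed molecules of the two sides at ωB97X-D/def2-SVP//B3LYP-D3(BJ)/def2-SVP in the gas phase.

Back to the barrier, for the shifts, again in the same order. In electronic energy in the gas phase, the change from B3LYP-D3(BJ)/def2-SVP to ωB97M-V/def2-TZVP//B3LYP-D3(BJ)/def2-SVP raises the barrier, counted from the reactant at its lowest located minimum, by 3.3 kcal/mol. For the second single point, in electronic energy in the gas phase, the change from B3LYP-D3(BJ)/def2-SVP to ωB97X-D/def2-SVP//B3LYP-D3(BJ)/def2-SVP raises the barrier, counted from the reactant at its lowest located minimum, by 9.2 kcal/mol.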